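The bonds to make and break come straight off the drawing: `O=[N+]([O-])c1ccc([C:7]#[N+:9][CH2-:3])cc1.CC[C:2]#[CH:5]>>CC[C:2]1=[CH:5][CH2:3][N:9]=[C:7]1c1ccc([N+](=O)[O-])cc1`. C7-C2 forms and C3-C5 forms, two new bonds between the two molecules. No bond breaks outright, but C2-C5 and C7-N9 are each drawn triple on the left and double on the right. C7 carries the nitrophenyl ring, C2 carries the ethyl group, C5 keeps its hydrogen, and C3 is the methylene end. If we count round the product, we pass C2, C5, C3, N9 and C7, a ring of five atoms.

The step drawn here, read from left to right, is a 1,3-dipolar cycloaddition of a nitrile ylide to an alkyne.

Now let us say what we have in hand for this step. The saddle point and the minima on both sides are optimised at B3LYP-D3(BJ)/def2-SVP, and each other level we write up is a single point on those geometries. That leaves two questions on the board. How high is the barrier at the geometry's own level? And what do the other levels give for this very saddle point?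

We fix the convention before we write any energy: the setting, unless another is named: electronic energy, B3LYP-D3(BJ)/def2-SVP, the gas phase, with a barrier measured from the separated molecules. Our starting number is a barrier that comes to 5.4 kcal/mol in electronic energy above the separated molecules at B3LYP-D3(BJ)/def2-SVP in the gas phase.

Now we work through the other levels, one at a time. If we take the dispersion term away and keep the basis set, the saddle point carries a barrier that comes to 12.1 kcal/mol in electronic energy above the separated molecules at B3LYP/def2-SVP//B3LYP-D3(BJ)/def2-SVP in the gas phase. If we keep the dispersion term and change the basis set, we have a barrier that comes to 3.9 kcal/mol in electronic energy above the separated molecules at B3LYP-D3(BJ)/6-31G(d)//B3LYP-D3(BJ)/def2-SVP in the gas phase. The third basis set on our list brings a barrier that comes to 6.9 kcal/mol in electronic energy above the separated molecules at B3LYP-D3(BJ)/def2-TZVP//B3LYP-D3(BJ)/def2-SVP in the gas phase. Last comes a different functional, with a barrier that comes to 9.0 kcal/mol in electronic energy above the separated molecules at M06-2X/def2-TZVP//B3LYP-D3(BJ)/def2-SVP in the gas phase.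

Now the reaction energies, in the same order of levels. We begin with a -91.6 kcal/mol reaction energy in electronic energy between the separate, relaxed molecules of the two sides at B3LYP-D3(BJ)/def2-SVP in the gas phase. Beside it we write a -83.8 kcal/mol reaction energy in electronic energy between the separate, relaxed molecules of the two sides at B3LYP/def2-SVP//B3LYP-D3(BJ)/def2-SVP in the gas phase. The next line holds a -95.4 kcal/mol reaction energy in electronic energy between the separate, relaxed molecules of the two sides at B3LYP-D3(BJ)/6-31G(d)//B3LYP-D3(BJ)/def2-SVP in the gas phase. Under that stands a -85.5 kcal/mol reaction energy in electronic energy between the separate, relaxed molecules of the two sides at B3LYP-D3(BJ)/def2-TZVP//B3LYP-D3(BJ)/def2-SVP in the gas phase. The column closes with a -90.1 kcal/mol reaction energy in electronic energy between the separate, relaxed molecules of the two sides at M06-2X/def2-TZVP//B3LYP-D3(BJ)/def2-SVP in the gas phase.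

With every barrier on the board, we can set each one beside the geometry's own level. What does the dispersion term do here? At B3LYP-D3(BJ)/def2-SVP, in electronic energy, the D3(BJ) dispersion term lowers the barrier, counted from the separated molecules, by 6.7 kcal/mol. And the basis sets? With B3LYP-D3(BJ)/def2-SVP as the reference, B3LYP-D3(BJ)/6-31G(d)//B3LYP-D3(BJ)/def2-SVP gives a barrier, counted from the separated molecules, that is 1.5 kcal/mol lower, in electronic energy in the gas phase. Moving on to the third basis set, with B3LYP-D3(BJ)/def2-SVP as the reference, B3LYP-D3(BJ)/def2-TZVP//B3LYP-D3(BJ)/def2-SVP gives a barrier, counted from the separated molecules, that is 1.5 kcal/mol higher, in electronic energy in the gas phase. For the final line on the board, with B3LYP-D3(BJ)/def2-SVP as the reference, M06-2X/def2-TZVP//B3LYP-D3(BJ)/def2-SVP gives a barrier, counted from the separated molecules, that is 3.6 kcal/mol higher, in electronic energy in the gas phase.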